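Start with the drawing: `C[c:4]1o[c:3](C)[cH:9][cH:2]1.COC(=O)C[CH:7]=[O:8]>>COC(=O)C[C@@H:7]1[C@@:4]2(C)O[C@:3](C)([CH:9]=[CH:2]2)[O:8]1`. What sits on the reacting atoms? In `C[c:4]1[cH:2][cH:9][c:3](C)o1` the two ring carbons beside the ring oxygen, C4 and C3, each carry a methyl group, while C2 and C9 each carry a hydrogen. C2 stands next to C4, and C9 next to C3. In `COC(=O)C[CH:7]=[O:8]` the aldehyde carbon C7 carries a hydrogen and a methylene group bearing the ester group, and O8 is the aldehyde oxygen. Two bonds must form: C4-C7 forms and C3-O8 forms. In the same step C7-O8 drops to a single bond, C4-C2 and C9-C3 each drop to a single bond, and C2-C9 rises to a double bond. The step drawn here, read from left to right, is a hetero-Diels-Alder reaction of a diene with a heterodienophile.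

At the saddle point the reacting atoms form a ring of six atoms, and the shape is endo. That saddle point and the minima on both sides were optimised at B3LYP-D3(BJ)/def2-SVP; every other level here is a single point on those geometries. What has to be known? How high is the barrier at the geometry's own level, what does each other level give for this one saddle point, and by how much does each differ? The level is B3LYP-D3(BJ)/def2-SVP in the gas phase, the energies are given in electronic energy and a barrier is counted from the separated molecules, unless something else is named. For this step the calculation gives a 16.2 kcal/mol barrier at B3LYP-D3(BJ)/def2-SVP in the gas phase, in electronic energy, above the separated molecules.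

Is that number tied to its basis set? Take the two levels that keep the geometry's own functional and change the basis set. One of them gives a 15.3 kcal/mol barrier at B3LYP-D3(BJ)/6-31G(d)//B3LYP-D3(BJ)/def2-SVP in the gas phase, in electronic energy, above the separated molecules. The other gives a 20.7 kcal/mol barrier at B3LYP-D3(BJ)/def2-TZVP//B3LYP-D3(BJ)/def2-SVP in the gas phase, in electronic energy, above the separated molecules. And with other functionals? The next level gives a 13.0 kcal/mol barrier at PBE0-D3(BJ)/def2-SVP//B3LYP-D3(BJ)/def2-SVP in the gas phase, in electronic energy, above the separated molecules. After it stands a 17.5 kcal/mol barrier at ωB97X-D/def2-SVP//B3LYP-D3(BJ)/def2-SVP in the gas phase, in electronic energy, above the separated molecules. The remaining level gives a 17.9 kcal/mol barrier at ωB97M-V/def2-TZVP//B3LYP-D3(BJ)/def2-SVP in the gas phase, in electronic energy, above the separated molecules.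

What of the reaction energy between the two sides? The geometry's own level has a 1.2 kcal/mol reaction energy at B3LYP-D3(BJ)/def2-SVP in the gas phase, in electronic energy, between the separate, relaxed molecules of the two sides. In the order used for the barriers, next comes a -0.3 kcal/mol reaction energy at B3LYP-D3(BJ)/6-31G(d)//B3LYP-D3(BJ)/def2-SVP in the gas phase, in electronic energy, between the separate, relaxed molecules of the two sides. Then the calculation has a 6.3 kcal/mol reaction energy at B3LYP-D3(BJ)/def2-TZVP//B3LYP-D3(BJ)/def2-SVP in the gas phase, in electronic energy, between the separate, relaxed molecules of the two sides. The following level has a -5.8 kcal/mol reaction energy at PBE0-D3(BJ)/def2-SVP//B3LYP-D3(BJ)/def2-SVP in the gas phase, in electronic energy, between the separate, relaxed molecules of the two sides. After it comes a -3.0 kcal/mol reaction energy at ωB97X-D/def2-SVP//B3LYP-D3(BJ)/def2-SVP in the gas phase, in electronic energy, between the separate, relaxed molecules of the two sides. The list closes with a -3.5 kcal/mol reaction energy at ωB97M-V/def2-TZVP//B3LYP-D3(BJ)/def2-SVP in the gas phase, in electronic energy, between the separate, relaxed molecules of the two sides.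

How far, then, does each barrier stand from the value at the geometry's own level? The two changes of basis set come first. In electronic energy in the gas phase, the change from B3LYP-D3(BJ)/def2-SVP to B3LYP-D3(BJ)/6-31G(d)//B3LYP-D3(BJ)/def2-SVP moves the barrier, counted from the separated molecules, by 0.9 kcal/mol: the two values count as about the same. Next, in electronic energy in the gas phase, the change from B3LYP-D3(BJ)/def2-SVP to B3LYP-D3(BJ)/def2-TZVP//B3LYP-D3(BJ)/def2-SVP raises the barrier, counted from the separated molecules, by 4.5 kcal/mol. Then come the levels with other functionals. In electronic energy in the gas phase, the change from B3LYP-D3(BJ)/def2-SVP to PBE0-D3(BJ)/def2-SVP//B3LYP-D3(BJ)/def2-SVP lowers the barrier, counted from the separated molecules, by 3.2 kcal/mol. Further, in electronic energy in the gas phase, the change from B3LYP-D3(BJ)/def2-SVP to ωB97X-D/def2-SVP//B3LYP-D3(BJ)/def2-SVP raises the barrier, counted from the separated molecules, by 1.3 kcal/mol. Finally, in electronic energy in the gas phase, the change from B3LYP-D3(BJ)/def2-SVP to ωB97M-V/def2-TZVP//B3LYP-D3(BJ)/def2-SVP raises the barrier, counted from the separated molecules, by 1.7 kcal/mol.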